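Notes to self on the lactam fragmentation `[O:4]=[C:9]1[NH:5][CH:1]=[CH:3][CH2:6]1>>[CH:1]#[CH:3].[H]/[N:5]=[C:9]1\[O:4][CH2:6]1`. Start with what the drawing shows. The reactant `[O:4]=[C:9]1[CH2:6][CH:3]=[CH:1][NH:5]1` is a five-membered ring. C9 carries the carbonyl oxygen O4 and sits between the ring nitrogen N5, which bears a hydrogen, and the methylene carbon C6. C6 is joined to the vinyl carbon C3, C3 is double-bonded to C1, and C1 is joined to N5. The products are `C#C` and the three-membered ring `[H]/N=C1/CO1`.

Bookkeeping of the bonds. C1-N5 breaks and C6-C3 breaks, which releases the two-carbon unit. C3-C1 rises to a triple bond. O4-C6 forms, so a ring of O4, C9 and C6 closes. C9-N5 rises to a double bond, and O4-C9 drops to a single bond. The reacting atoms make a ring of six atoms at the transition state.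

What would one guess from the structures alone? The forecaster reasoned that the products should be costly to make, since an alkyne comes out of a ring alkene, the amide gives up its conjugation and a three-membered ring has to be built. It therefore expected a barrier above the usual pericyclic range. For the same reason the forecaster expected a late transition state, one that should look like acetylene almost set free beside a fragment still open. On the sequence, the forecaster argued that O4 could reach C6 only once C6 had been released from C3. It thought that C6-C3 should stretch along with C1-N5, with the developing triple bond helping. The forecaster pictured the remaining fragment closing to the oxirane only afterwards, so the path should run in two stages through one saddle.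

Conventions before any numbers: the level is B3LYP-D3(BJ)/def2-SVP in the gas phase and the energies are given in electronic energy, unless something else is named; a barrier is counted from the minimum at the reactant end of the path. Also, by bond order is meant the Wiberg bond order in the IAO basis, by charge the IAO charge.

Now walk the path from the reactant end, watching the two ring bonds that must go and the oxygen-to-methylene contact. According to the calculation, 3% into the stretch of the path in which the bonds change, the electronic energy at B3LYP-D3(BJ)/def2-SVP in the gas phase stands at 36.1 kcal/mol above the minimum at the reactant end of the path; O4-C6 is 2.37 Å long (bond order 0.07), C6-C3 is 1.49 Å long (1.03), C1-N5 is 1.80 Å long (0.91).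

Where does the top of the path lie? The calculation says that the transition state lies at 71% of the stretch of the path in which the bonds change. The climb comes out as a 125.0 kcal/mol barrier in electronic energy above the minimum at the reactant end of the path at B3LYP-D3(BJ)/def2-SVP in the gas phase. A single point on the same geometry gives a 124.1 kcal/mol barrier in electronic energy above the minimum at the reactant end of the path at ωB97M-V/def2-TZVP//B3LYP-D3(BJ)/def2-SVP in the gas phase. On the height, the blind forecast of 85.0 kcal/mol for the barrier in electronic energy above the minimum at the reactant end of the path at B3LYP-D3(BJ)/def2-SVP in the gas phase came out 40.0 kcal/mol too low. On the position, the blind forecast that the transition state would be late holds: judged by how far the bond changes have come, the transition state is late.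

Next thing to look at is the product end: the same three distances, now with acetylene leaving and the small ring closing. There the calculation finds that 99% into the stretch of the path in which the bonds change, the electronic energy at B3LYP-D3(BJ)/def2-SVP in the gas phase stands at 112.4 kcal/mol above the minimum at the reactant end of the path; O4-C6 is 1.66 Å long (bond order 0.79), C6-C3 is 2.49 Å long (0.05), C1-N5 is 2.71 Å long (0.02).

Do the bonds change as a group or in sequence? For the two breaking ring bonds, along the path C1-N5 changes before C6-C3. The forecaster had guessed that the two would stretch together, but C6-C3 lags behind. Against the closing bond, along the path C1-N5 changes before O4-C6. For the remaining pair the calculation places the midpoints like this: C6-C3 reaches half of its change at 63% of the stretch of the path in which the bonds change, and O4-C6 reaches half of its change at 74% of that stretch. On that pair, the blind forecast that C6-C3 would change before O4-C6 along the path has the numbers leaning its way: they put C6-C3 ahead, though not by enough on every measure for a firm call. On the form of the path, the forecast that the path would run in two stages does not hold: the path runs in one stage.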